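How high is the barrier for this step, `C[N:7]1[C:1](=O)[CH2:5][C@H:3]1c1cccc(F)c1>>C[N:7]=[C:1]=O.Fc1cccc([CH:3]=[CH2:5])c1`, and how far does that figure shift with the surroundings?

Let us take the left-hand structure and go round its ring one atom at a time. N7 carries a methyl group and is bonded to C1, the carbonyl carbon, so the ring contains an amide link. On its other side C1 is bonded to C5, a methylene carbon with two hydrogens. C5 is bonded to C3, which holds one hydrogen and an aryl ring, and C3 is bonded back to N7. That makes a four-membered ring of three carbons and one nitrogen, a beta-lactam. The aryl ring has a fluorine at a meta position, and C3 is a stereocentre, drawn with one defined configuration.

Now look across the arrow, where two molecules stand. In one, N7 is doubly bonded to C1, C1 is doubly bonded to its oxygen, and the methyl group is on N7: this is methyl isocyanate. In the other, C3 is doubly bonded to C5 and the aryl ring is on C3: this is a styrene with a fluorine on its ring. The stereocentre at C3 is gone.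

Comparing the two sides tells us what has to happen. C5-C1 breaks, and C3-N7 breaks. These are opposite edges of the ring. C5-C3 rises to a double bond, and N7-C1 rises to a double bond. Every structure is drawn with no formal charges, and the step takes one molecule to two. How high does the path reach between them?

Energies are electronic, at B3LYP-D3(BJ)/def2-SVP; the barrier is counted from the minimum at the reactant end of the path; each number in a solvent rests on single points at the gas-phase geometries and is set against the gas phase; 0.5 kcal/mol or less counts as about the same.

For this ring opening, the calculation finds a barrier of 49.3 kcal/mol in the gas phase.

The conductor-like model lowers the barrier by 2.0 kcal/mol in acetonitrile and lowers it by 1.1 kcal/mol in toluene.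

The oxygen on C1 stays there on both sides of the arrow.

SMD lowers the barrier by 1.8 kcal/mol in acetonitrile and lowers it by 0.1 kcal/mol in toluene: the second counts as about the same as in the gas phase.

The methyl group likewise stays on N7.

The two continuum models part most for toluene: SMD gives a barrier 1.0 kcal/mol higher than the conductor-like model.

The aryl ring stays on C3, with its fluorine in place.

Charges are IAO charges.

The labelled atoms are N7, C1, C5 and C3, the atoms of the ring as drawn: C5-C1 and C3-N7 break, and C5-C3 and N7-C1 each rise to a double bond.

The labelled atoms bear 0.20 e more charge, whatever its sign, at the transition state than at the reactant end of the path.

In every 100 steps computed alike whose labelled atoms bear over 0.10 e more charge, signs aside, at the transition state, acetonitrile in the conductor-like model lowers the barrier in 64, raises it in 15 and leaves it about the same in 21: this step belongs to the 64 with the lower barrier; in SMD acetonitrile lowers this step's barrier.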